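Start with the bonds: in `C[Se@@:3](=[O:6])[CH2:4][CH2:9]CCl>>C[Se:3][OH:6].ClC[CH:9]=[CH2:4]` you have to make H9-O6 and break H9-C9 and C4-Se3. The step drawn here, read from left to right, is a selenoxide syn elimination. What do you start from? A selenoxide: Se3 carries a methyl group, a doubly bonded O6 and the methylene carbon C4, and the drawing gives Se3 a defined configuration. C4 is joined to C9, a methylene carbon that holds H9 and a chloromethyl group. What do you end with? Two separate molecules. In one, Se3 carries the methyl group and a singly bonded O6, and O6 carries the former H9, which makes a hydroxyl group on selenium. The other is allyl chloride, where C9-C4 rises to a double bond; C4 is a methylene end, and C9 holds one hydrogen and the chloromethyl group.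

Both levels are run on one set of geometries, from B3LYP-D3(BJ)/def2-SVP; the comparison is of electronic energies in the gas phase; each reaction energy is taken between the separate, relaxed molecules of the two sides. From B3LYP/def2-SVP to B3LYP-D3(BJ)/def2-SVP this step's reaction energy goes from -1.8 kcal/mol to 5.1 kcal/mol: a shift of +6.9 kcal/mol; the reaction energy's sign turns between the two levels. Among the 99 steps counted for this class, the shift has its median at +8.2 kcal/mol; +6.4 kcal/mol to +11.7 kcal/mol holds eight of ten; among those counted, this step lies inside that span. As to a further step of the class, the class's rule gives that step's reaction energy at B3LYP-D3(BJ)/def2-SVP as the one at B3LYP/def2-SVP plus 8.2 kcal/mol, with a margin of 3.5 kcal/mol, as far as that span reaches from the median; the margin tells how well the one level can stand in for the other in this class, not how accurate either is. On this step: -1.8 kcal/mol plus 8.2 kcal/mol gives 6.4 kcal/mol; the calculation at B3LYP-D3(BJ)/def2-SVP has 5.1 kcal/mol; the difference, 1.3 kcal/mol, is inside the margin.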